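`C[C:1]([CH:2]=[CH2:9])=[CH2:5].O=C1OC[CH:3]=[CH:8]1>>C[C:1]1=[CH:2][CH2:9][C@H:8]2C(=O)OC[C@H:3]2[CH2:5]1`

`CO[C:1]([CH:2]=[CH2:9])=[CH2:5].O=C1OC[CH:3]=[CH:8]1>>CO[C:1]1=[CH:2][CH2:9][C@H:8]2C(=O)OC[C@H:3]2[CH2:5]1`

As drawn, from left to right, either reaction is a Diels-Alder reaction.

Same in both: the dienophile, a five-membered lactone whose ring holds the double bond C8-C3, with C8 attached to the carbonyl carbon and C3 attached to the ring methylene that carries the ring oxygen. Same too: the four-carbon diene chain, running C9, C2, C1, C5, drawn with double bonds C9-C2 and C1-C5 and a single bond C2-C1. Two bonds form in both reactions: C9-C8 and C5-C3. No bond breaks outright. C9-C2, C1-C5 and C8-C3 each drop to a single bond, and C2-C1 rises to a double bond.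

The one change is the group on C1: the methyl member has a methyl group there, the methoxy member a methoxy group, bonded to C1 through its oxygen. C1 is an inner carbon of the diene. It forms no new bond, and it is next to C5, which does. Each product has a new six-membered ring, C1, C2, C9, C8, C3, C5, with its double bond at C2-C1, fused along C8-C3 to the intact lactone ring. The methyl member's product carries the methyl group on that double bond, the methoxy member's the methoxy group.

Both kinds of energy rest on the geometries computed at B3LYP-D3(BJ)/def2-SVP, and the harmonic frequencies are computed there too; the zero of both barriers is the separated molecules; every barrier below is computed at B3LYP-D3(BJ)/def2-SVP in the gas phase; a gap is called only where it is larger than 1.0 kcal/mol; the free energies are for 298.15 K, each molecule taken as an ideal gas at 1 atm; the free energy, unlike the electronic energy, counts that two separate molecules give up free motion to reach one saddle point.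

The methyl member comes to a barrier of 14.7 kcal/mol in electronic energy, the methoxy member to one of 15.3 kcal/mol; with 0.6 kcal/mol between the two, the barriers are too close to call.

For the methyl member the barrier in free energy is 28.4 kcal/mol, for the methoxy member it is 30.0 kcal/mol: the methyl member has the lower barrier, by 1.6 kcal/mol.

The methyl member's barrier moves by +13.7 kcal/mol from electronic energy to free energy, the methoxy member's by +14.7 kcal/mol; the gap, the methoxy member's barrier less the methyl member's, goes from +0.6 kcal/mol to +1.6 kcal/mol: a move of 1.0 kcal/mol.

Over 3,505 counted pairs, made of 3,749 reactions of this class, 15.0 kcal/mol is the median size of a barrier's move and 0.3 kcal/mol that of a gap's; eight of ten gaps move by 0.7 kcal/mol or less; 2,051 of the pairs have a gap that is called in electronic energy: in free energy the order is kept in 1,832 of these, turned round in 1 and too close to call in 218; this pair is among those counted.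

When a further pair of the class is taken up, take the gap in electronic energy as the estimate of the gap in free energy, usually to within 0.7 kcal/mol; a barrier by itself moves by 15.0 kcal/mol in the median, at least twice as far as a gap (0.3 kcal/mol); none of these numbers says how accurate the harmonic treatment is.

The gap of this pair moves by 1.0 kcal/mol, which lies beyond the 0.7 kcal/mol that covers eight cases of ten; and an order that cannot be called in electronic energy is called in free energy: the lower barrier is the methyl member's.

How often such an estimate holds was counted on some computed cases of the class; for further cases it may hold less often.

Each member's transition state is the exo one; the endo paths are not compared here. Outside that comparison, on the same geometries, the more reliable ωB97M-V/def2-TZVP gives electronic barriers of 21.3 kcal/mol for the methyl member and 22.3 kcal/mol for the methoxy member.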